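Here is today's step, and keep your eyes on the labels: `C[C:7](C)([OH:4])[C:10](=[O:9])[C:1](=O)[OH:8]>>C[C:7](C)=[C:10]([OH:9])[OH:4].O=[C:1]=[O:8]`. Which bonds have to change? O9-H8 and C10-O4 form, while O8-H8, C1-C10 and C7-O4 break. That makes two new bonds and three lost ones. Three more bonds change their order in the drawing: C1-O8 rises to a double bond, C7-C10 rises to a double bond, and C10-O9 drops to a single bond.

Now read it atom by atom. H8 leaves the acid oxygen O8 and ends on the ketone oxygen O9. The hydroxyl oxygen O4 starts on C7, the carbon with the two methyl groups, and ends on C10. C1 departs with both its oxygens as carbon dioxide. What remains is `C[C:7](C)=[C:10]([OH:9])[OH:4]`, in which C10 carries two hydroxyl groups and is doubly bonded to C7.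

All of this is one step, with one saddle point. So what do you ask the calculation? How high is that saddle point? And how far does the number differ from one level of theory to another? The saddle point and the minima on both sides were optimised at B3LYP-D3(BJ)/def2-SVP. Two further levels, B3LYP/def2-SVP and ωB97M-V/def2-TZVP, are single points on those geometries.

One convention before any energy: barriers are counted from the minimum at the reactant end of the path; unless something else is named they are given in electronic energy, in the gas phase, at B3LYP-D3(BJ)/def2-SVP.

What does each change of level do? Start with the level that keeps the basis set: set against B3LYP-D3(BJ)/def2-SVP, B3LYP/def2-SVP//B3LYP-D3(BJ)/def2-SVP moves the barrier, counted from the minimum at the reactant end of the path, by 0.1 kcal/mol, which counts as about the same, both in electronic energy in the gas phase. Now change functional and basis set in one go: set against B3LYP-D3(BJ)/def2-SVP, ωB97M-V/def2-TZVP//B3LYP-D3(BJ)/def2-SVP raises the barrier, counted from the minimum at the reactant end of the path, by 1.2 kcal/mol, both in electronic energy in the gas phase.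

With the shifts in hand, you can ask for the barriers themselves. Start from the geometry's own level, where the step faces a barrier of 51.1 kcal/mol in electronic energy above the minimum at the reactant end of the path at B3LYP-D3(BJ)/def2-SVP in the gas phase. Then, with the basis set kept, you have a barrier of 51.2 kcal/mol in electronic energy above the minimum at the reactant end of the path at B3LYP/def2-SVP//B3LYP-D3(BJ)/def2-SVP in the gas phase. And with the new functional and basis set, the step faces a barrier of 52.3 kcal/mol in electronic energy above the minimum at the reactant end of the path at ωB97M-V/def2-TZVP//B3LYP-D3(BJ)/def2-SVP in the gas phase.

Now turn to the other end of the path, where the two products stand. What energy separates the two ends? The calculation puts the step at a reaction energy of -9.4 kcal/mol in electronic energy between the minima at the two ends of the path at B3LYP-D3(BJ)/def2-SVP in the gas phase. Beside it stands a reaction energy of -10.6 kcal/mol in electronic energy between the minima at the two ends of the path at B3LYP/def2-SVP//B3LYP-D3(BJ)/def2-SVP in the gas phase. The third entry is a reaction energy of -8.6 kcal/mol in electronic energy between the minima at the two ends of the path at ωB97M-V/def2-TZVP//B3LYP-D3(BJ)/def2-SVP in the gas phase.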